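Six atoms form the ring in which the bonds change at the saddle point of `C=C/C=C/[c:7]1o[cH:1][cH:6][cH:3]1.CO/[CH:5]=[CH:4]/C#N>>C=C/C=C/[C@:7]12O[C@H:1]([CH:6]=[CH:3]1)[C@H:4](C#N)[C@H:5]2OC`: C7, C3, C6, C1, C4 and C5. What has to be known before any energy can be read? The structures come first. In the five-membered ring of `C=C/C=C/[c:7]1[cH:3][cH:6][cH:1]o1`, C7 and C1 are the two carbons bonded to the oxygen, and C7 also carries the open unsaturated chain. In `CO/[CH:5]=[CH:4]/C#N`, C5 bears the methoxy group and C4 bears the cyano group. C7-C5 forms and C1-C4 forms, and these are the two new bonds. C5-C4 drops to a single bond, as do C7-C3 and C6-C1, while C3-C6 rises to a double bond. The saddle point is endo, with the cyano group as the reference group. The step drawn here, read from left to right, is a Diels-Alder reaction.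

Which structures stand under the numbers? The saddle point and the minima on both sides were optimised at B3LYP-D3(BJ)/def2-SVP, and every other level here is a single point on those geometries. How high is the barrier, and how far does that number differ from level to level?

Unless something else is named, an energy here is an electronic energy at B3LYP-D3(BJ)/def2-SVP in the gas phase and a barrier is counted from the separated molecules. The step starts from a barrier that comes to 27.0 kcal/mol above the separated molecules, in electronic energy at B3LYP-D3(BJ)/def2-SVP in the gas phase. What comes of a change of functional with the basis set kept? That single point yields a barrier that comes to 23.1 kcal/mol above the separated molecules, in electronic energy at PBE0-D3(BJ)/def2-SVP//B3LYP-D3(BJ)/def2-SVP in the gas phase. Two further levels change functional and basis set alike. The first of them brings a barrier that comes to 28.8 kcal/mol above the separated molecules, in electronic energy at ωB97M-V/def2-TZVP//B3LYP-D3(BJ)/def2-SVP in the gas phase. The second brings a barrier that comes to 31.6 kcal/mol above the separated molecules, in electronic energy at ωB97X-D/def2-TZVP//B3LYP-D3(BJ)/def2-SVP in the gas phase.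

What about the two ends of the step, the reactants against the product? The geometry's own level assigns a 5.6 kcal/mol reaction energy between the separate, relaxed molecules of the two sides, in electronic energy at B3LYP-D3(BJ)/def2-SVP in the gas phase. The next single point assigns a -2.7 kcal/mol reaction energy between the separate, relaxed molecules of the two sides, in electronic energy at PBE0-D3(BJ)/def2-SVP//B3LYP-D3(BJ)/def2-SVP in the gas phase. The third level assigns a -3.3 kcal/mol reaction energy between the separate, relaxed molecules of the two sides, in electronic energy at ωB97M-V/def2-TZVP//B3LYP-D3(BJ)/def2-SVP in the gas phase. The fourth assigns a 1.7 kcal/mol reaction energy between the separate, relaxed molecules of the two sides, in electronic energy at ωB97X-D/def2-TZVP//B3LYP-D3(BJ)/def2-SVP in the gas phase.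

Back to the saddle point: how large is each difference from the geometry's own level? Taking the levels in the same sequence, from B3LYP-D3(BJ)/def2-SVP to PBE0-D3(BJ)/def2-SVP//B3LYP-D3(BJ)/def2-SVP the barrier, counted from the separated molecules, falls by 3.9 kcal/mol; both barriers are in electronic energy in the gas phase. Next, from B3LYP-D3(BJ)/def2-SVP to ωB97M-V/def2-TZVP//B3LYP-D3(BJ)/def2-SVP the barrier, counted from the separated molecules, rises by 1.8 kcal/mol; both barriers are in electronic energy in the gas phase. Finally, from B3LYP-D3(BJ)/def2-SVP to ωB97X-D/def2-TZVP//B3LYP-D3(BJ)/def2-SVP the barrier, counted from the separated molecules, rises by 4.6 kcal/mol; both barriers are in electronic energy in the gas phase.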